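In the reactant `CN(C)C(=O)C[C:3](=[O:4])[CH2:2][SiH3:7]`, the carbonyl carbon C3 of a ketone is flanked by two methylene carbons. One of them is C2, which bears the silyl group through Si7, a silicon atom with three hydrogens. The other joins C3 to the carbonyl carbon of a dimethylamide group. O4 is the ketone oxygen, double-bonded to C3 and to no other atom. The product is `CN(C)C(=O)C[C:3]([O:4][SiH3:7])=[CH2:2]`. As drawn, from left to right, this step is a 1,3-shift of a silyl group from carbon to oxygen. The four reacting atoms form the chain Si7, C2, C3, O4 in the reactant. On the product side the bond Si7-O4 is new and the bond Si7-C2 is gone: silicon passes from the carbon end of this chain to its oxygen end. C2-C3 rises to a double bond, and C3-O4 drops to a single bond. The product is the silyl ether of an enol. In it O4 has two neighbours, C3 and Si7, and C2 is a terminal methylene carbon with two hydrogens. The silicon atom has oxygen in place of carbon as its fourth neighbour. A reaction energy is the difference between the reactant and the product, each at its lowest located minimum; the geometries come from B3LYP-D3(BJ)/def2-SVP and stay the same at both levels; electronic energies in the gas phase are used throughout. This step's reaction energy is -5.3 kcal/mol at B3LYP/def2-SVP and -3.4 kcal/mol at B3LYP-D3(BJ)/def2-SVP: the reaction energy shifts by +1.9 kcal/mol. Within the class, over 203 counted steps, the same change of level shifts the reaction energy by +1.4 kcal/mol in the median, by +0.2 kcal/mol to +2.8 kcal/mol in eight of ten; this step is among those counted and lies inside that span. For a further step in this class, the class's rule gives its reaction energy at B3LYP-D3(BJ)/def2-SVP as the one at B3LYP/def2-SVP plus 1.4 kcal/mol, with a margin of 1.4 kcal/mol, that span's farthest reach from its median; it is the shift's spread that the margin measures: how near either level comes to the true value is another matter. Worked on this step, -5.3 kcal/mol plus 1.4 kcal/mol makes -3.9 kcal/mol; the calculation at B3LYP-D3(BJ)/def2-SVP has -3.4 kcal/mol, 0.5 kcal/mol away, inside the margin.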